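`Cc1ccc(/[C:1](=[N:2]\C)[O:5][C:4](C)=O)cc1`

C1 carries the methyl-substituted aryl ring, and it is doubly bonded to N2 and singly bonded to O5. N2 bears a methyl group. O5 bears an acetyl group whose carbonyl carbon is C4, so the acetyl carbon lies three bonds from N2 along the chain. The step as drawn is `Cc1ccc(/[C:1](=[N:2]\C)[O:5][C:4](C)=O)cc1>>Cc1ccc([C:1]([N:2](C)[C:4](C)=O)=[O:5])cc1`. The step drawn here, read from left to right, is a Mumm rearrangement. Across the step, N2-C4 forms and O5-C4 breaks. C1-N2 drops to a single bond and C1-O5 rises to a double bond, and the acetyl group ends on N2.

The forecaster reasoned that two carbonyl groups on one nitrogen should be worth more than one ester carbonyl and one imine, and that the step should run clearly downhill. The forecaster expected the climb to come from a pinched and partly tetrahedral geometry at C4 with that carbon attached to both N2 and O5. It reasoned that charge separation would go unrelieved with no catalyst or solvent present. The forecaster thought the aryl ring on C1 and the methyl group on N2 would help slightly.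

Energies now enter the discussion, and unless something else is named, an energy here is an electronic energy at ωB97M-V/def2-TZVP on geometries from B3LYP-D3(BJ)/def2-SVP in the gas phase, and a barrier is counted from the minimum at the reactant end of the path. The calculation places at the saddle point a barrier in electronic energy above the minimum at the reactant end of the path at ωB97M-V/def2-TZVP//B3LYP-D3(BJ)/def2-SVP in the gas phase that comes to 17.2 kcal/mol. The blind forecast of 31.0 kcal/mol for the barrier in electronic energy above the minimum at the reactant end of the path at ωB97M-V/def2-TZVP//B3LYP-D3(BJ)/def2-SVP in the gas phase was 13.8 kcal/mol too high.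

This electronic figure is one of several ways to quote the same saddle point. Zero-point energy brings a barrier in electronic energy with zero-point energy above the minimum at the reactant end of the path at ωB97M-V/def2-TZVP//B3LYP-D3(BJ)/def2-SVP in the gas phase that comes to 16.3 kcal/mol. The enthalpy of activation is the difference in enthalpy between the saddle point and the starting minimum, which includes the zero-point and thermal terms. For this quantity the calculation has a barrier in enthalpy above the minimum at the reactant end of the path at ωB97M-V/def2-TZVP//B3LYP-D3(BJ)/def2-SVP in the gas phase that comes to 16.2 kcal/mol. The free energy comes in with a barrier in free energy (harmonic, 1 atm) above the minimum at the reactant end of the path at ωB97M-V/def2-TZVP//B3LYP-D3(BJ)/def2-SVP in the gas phase that comes to 16.5 kcal/mol. The treatment of the low modes brings a barrier in free energy (low modes after Grimme, 1 atm) above the minimum at the reactant end of the path at ωB97M-V/def2-TZVP//B3LYP-D3(BJ)/def2-SVP in the gas phase that comes to 16.5 kcal/mol. The standard state enters next, with a barrier in free energy (harmonic, 1 M) above the minimum at the reactant end of the path at ωB97M-V/def2-TZVP//B3LYP-D3(BJ)/def2-SVP in the gas phase that comes to 16.5 kcal/mol. Both choices in place, the step has a barrier in free energy (low modes after Grimme, 1 M) above the minimum at the reactant end of the path at ωB97M-V/def2-TZVP//B3LYP-D3(BJ)/def2-SVP in the gas phase that comes to 16.5 kcal/mol.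

Fixed structures allow a change of method alone. On the geometries optimised at B3LYP-D3(BJ)/def2-SVP, the saddle point's and those of the minima on both sides, the barrier in electronic energy above the minimum at the reactant end of the path in the gas phase comes to 15.8 kcal/mol at B3LYP-D3(BJ)/def2-SVP, 15.8 kcal/mol at B3LYP-D3(BJ)/def2-TZVP, 17.2 kcal/mol at ωB97X-D/def2-SVP and 17.2 kcal/mol at ωB97M-V/def2-TZVP. Measured from the geometry's own level, in electronic energy in the gas phase, the change from B3LYP-D3(BJ)/def2-SVP to B3LYP-D3(BJ)/def2-TZVP//B3LYP-D3(BJ)/def2-SVP moves the barrier, counted from the minimum at the reactant end of the path, by 0.1 kcal/mol, which counts as about the same. Likewise, in electronic energy in the gas phase, the change from B3LYP-D3(BJ)/def2-SVP to ωB97X-D/def2-SVP//B3LYP-D3(BJ)/def2-SVP raises the barrier, counted from the minimum at the reactant end of the path, by 1.3 kcal/mol.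

Continuum models of the surrounding medium come last. Going from the gas phase to a conductor-like polarizable continuum model of acetonitrile at B3LYP-D3(BJ)/def2-SVP, in electronic energy, moves the barrier, counted from the minimum at the reactant end of the path, by 0.9 kcal/mol, which counts as about the same, and going from the gas phase to the SMD (solvation model based on density) continuum model of acetonitrile at B3LYP-D3(BJ)/def2-SVP, in electronic energy, lowers the barrier, counted from the minimum at the reactant end of the path, by 1.2 kcal/mol. For the other solvent, going from the gas phase to a conductor-like polarizable continuum model of toluene at B3LYP-D3(BJ)/def2-SVP, in electronic energy, moves the barrier, counted from the minimum at the reactant end of the path, by 0.5 kcal/mol, which counts as about the same, and going from the gas phase to the SMD (solvation model based on density) continuum model of toluene at B3LYP-D3(BJ)/def2-SVP, in electronic energy, lowers the barrier, counted from the minimum at the reactant end of the path, by 1.2 kcal/mol.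

What remains is where the step leads. The path closes with a reaction energy in electronic energy between the minima at the two ends of the path at B3LYP-D3(BJ)/def2-SVP in the gas phase that comes to -20.6 kcal/mol. The calculation also reaches a reaction energy in electronic energy between the minima at the two ends of the path at ωB97M-V/def2-TZVP//B3LYP-D3(BJ)/def2-SVP in the gas phase that comes to -19.0 kcal/mol. The blind forecast of -17.0 kcal/mol for the reaction energy in electronic energy between the minima at the two ends of the path at ωB97M-V/def2-TZVP//B3LYP-D3(BJ)/def2-SVP in the gas phase was 2.0 kcal/mol too high, which counts as a hit.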